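A forecaster could see the two structures, the bonds that change, the level and the medium, and could see no energy, no length and no charge from the calculation. The step as drawn is `COC/[C:4]([CH:9]=[CH2:3])=[CH:2]/[CH:7]=[CH:5]\[CH3:10]>>COC[C:4](=[CH:9]/[CH3:3])/[CH:2]=[CH:7]\[CH:5]=[CH2:10]`. As drawn, from left to right, this step is a [1,7]-sigmatropic hydrogen shift.

Start with what the drawing shows. The seven carbons of the chain run C10, C5, C7, C2, C4, C9, C3. C10 is a methyl group at one end of the reactant, C3 is a methylene end at the other, and a methoxymethyl group sits on C4. The double bonds of the reactant are C5-C7, C2-C4 and C9-C3. One hydrogen travels from one end of the chain to the other: the H10-C10 bond breaks and the H10-C3 bond forms. C10-C5, C7-C2 and C4-C9 each rise to a double bond, while C5-C7, C2-C4 and C9-C3 each drop to a single bond. Every carbon of the chain keeps its neighbours, and the product again has three double bonds in a row, with C10 as the methylene end and C3 as the methyl group. The oxygen of the side group takes part in no bond that changes.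

The forecaster reasoned that the hydrogen must pass across a helical triene. It reasoned that the shape of the chain should bring C10 and C3 close in space. The forecaster judged that the shift should be easy, since the chain should be flexible and the two end carbons should lie near one another already. It expected the methoxymethyl group on C4 to stay a spectator. The forecaster reasoned that the two sides should lie close in energy and that the array of atoms carrying the hydrogen should be symmetric. The forecaster concluded that the transition state should be central, with the hydrogen about equally far from C10 and C3. It expected both bonds to hydrogen to be stretched at that point. It guessed a figure for each of these two bonds and a figure for the barrier.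

How long are the two bonds to hydrogen at the top of the path? Take the bond that breaks. The optimised structures have H10-C10 at 1.11 Å at the reactant end of the path and H10-C10 at 1.37 Å at the transition state. The forecast of 1.42 Å for H10-C10 came out 0.05 Å too long, which counts as a hit. Now the bond that forms. The computed geometry has H10-C3 at 1.38 Å. The forecast of 1.40 Å for H10-C3 came out 0.02 Å too long, which counts as a hit. The path ends with H10-C3 at 1.11 Å at the product end of the path. Side by side, H10-C3 at the transition state, 1.38 Å, and H10-C10, 1.37 Å, are about the same.

Energies are the next question. Energies are given in electronic energy at ωB97M-V/def2-TZVP//B3LYP-D3(BJ)/def2-SVP in the gas phase, unless something else is named, and a barrier is counted from the reactant at its lowest located minimum. Between the two sides of the step the calculation places a 2.5 kcal/mol reaction energy in electronic energy between the separate, relaxed molecules of the two sides at ωB97M-V/def2-TZVP//B3LYP-D3(BJ)/def2-SVP in the gas phase. What does a continuum solvent do to the climb? Going from the gas phase to the SMD (solvation model based on density) continuum model of acetonitrile at B3LYP-D3(BJ)/def2-SVP, in electronic energy, moves the barrier, counted from the reactant at its lowest located minimum, by 0.2 kcal/mol, which counts as about the same. Going from the gas phase to the SMD (solvation model based on density) continuum model of toluene at B3LYP-D3(BJ)/def2-SVP, in electronic energy, moves the barrier, counted from the reactant at its lowest located minimum, by 0.0 kcal/mol, which counts as about the same. The height of the climb comes next, method by method. With the saddle point and the minima on both sides kept as optimised at B3LYP-D3(BJ)/def2-SVP, the barrier in electronic energy above the reactant at its lowest located minimum in the gas phase comes to 22.8 kcal/mol at B3LYP-D3(BJ)/def2-SVP, 27.2 kcal/mol at M06-2X/def2-TZVP, 21.0 kcal/mol at PBE0-D3(BJ)/def2-SVP, 24.6 kcal/mol at ωB97X-D/def2-SVP and 28.6 kcal/mol at ωB97M-V/def2-TZVP. The blind forecast of 22.0 kcal/mol for the barrier in electronic energy above the reactant at its lowest located minimum at ωB97M-V/def2-TZVP//B3LYP-D3(BJ)/def2-SVP in the gas phase came out 6.6 kcal/mol too low.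

That leaves the look of the saddle point, and for this the electrons have to be counted. By bond order is meant the Wiberg bond order in the IAO basis, by charge the IAO charge, at B3LYP-D3(BJ)/def2-SVP. For the travelling hydrogen the calculation has H10 with a charge of 0.14 e at the reactant end of the path and H10 with a charge of 0.16 e at the transition state. The carbon it departs from shows C10 with a charge of -0.38 e at the reactant end of the path and C10 with a charge of -0.33 e at the transition state. The carbon that receives it shows C3 with a charge of -0.28 e at the reactant end of the path and C3 with a charge of -0.33 e at the transition state.

What is the rest of the chain doing at the top? The bonds drawn single in the reactant stand as C10-C5 with a bond order of 1.37, C7-C2 with a bond order of 1.43 and C4-C9 with a bond order of 1.42. The bonds drawn double in the reactant stand as C5-C7 with a bond order of 1.44, C2-C4 with a bond order of 1.38 and C9-C3 with a bond order of 1.37. The two bonds to hydrogen stand as H10-C3 with a bond order of 0.45 and H10-C10 with a bond order of 0.46.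

How far has each of those two bonds come? H10-C3 has made 48% of its change in bond order, and H10-C10 has made 51% of its change in bond order. At the transition state, H10-C10 and H10-C3 are about equally far along. On average the two forming and breaking bonds stand at 49% of their change in bond order at the transition state. The path has a single stage. The blind forecast that the transition state would be central holds: the saddle point is central.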